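I start with what is drawn. The reactant is `CC(C)(C)/[CH:1]=[O+:3]\[O-:5]`. C1 carries one hydrogen and a tert-butyl group. C1 is double-bonded to O3, and O3 holds the formal positive charge. O5 hangs on O3 and holds the formal negative charge. O5 has no bond to C1 in this drawing.

Now the product, `CC(C)(C)[CH:1]1[O:5][O:3]1`. C1, O3 and O5 make a three-membered ring here. The tert-butyl group is still on C1, and so is the hydrogen. Both formal charges are gone.

I list the changes. C1-O5 forms. C1-O3 drops to a single bond. The bond between the two oxygens is single in both drawings, and I leave it alone. The tert-butyl group takes no part in the bookkeeping; none of its bonds change. It is a one-molecule step: the terminal oxygen reaches round to the carbon and closes the ring.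

I need an energy, and an energy needs a convention. For everything below, the level is B3LYP-D3(BJ)/def2-SVP in the gas phase and the energies are given in electronic energy, unless something else is named; a barrier is counted from the minimum at the reactant end of the path. The saddle point and the minima on both sides of it were optimised there. Every other level named below is a single point on those same structures.

My questions are these. How high is the barrier at the geometry's own level? What do the other three levels give for the same saddle point and the same minima? How does the energy of ring closure come out at each? And how far does each level stand from the geometry's own?

Barriers come before anything else. For this ring closure, the barrier in electronic energy above the minimum at the reactant end of the path in the gas phase, always with the saddle point and the minima on both sides as optimised at B3LYP-D3(BJ)/def2-SVP, comes to 24.6 kcal/mol at B3LYP-D3(BJ)/def2-SVP, 24.6 kcal/mol at B3LYP/def2-SVP, 23.8 kcal/mol at M06-2X/def2-TZVP and 21.3 kcal/mol at ωB97M-V/def2-TZVP.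

Next I take the reaction energies, in the same order of levels. The geometry's own level yields a -21.8 kcal/mol reaction energy in electronic energy between the minima at the two ends of the path at B3LYP-D3(BJ)/def2-SVP in the gas phase. With the dispersion term left off, I find a -22.3 kcal/mol reaction energy in electronic energy between the minima at the two ends of the path at B3LYP/def2-SVP//B3LYP-D3(BJ)/def2-SVP in the gas phase. The next single point delivers a -29.0 kcal/mol reaction energy in electronic energy between the minima at the two ends of the path at M06-2X/def2-TZVP//B3LYP-D3(BJ)/def2-SVP in the gas phase. The remaining one comes to a -27.4 kcal/mol reaction energy in electronic energy between the minima at the two ends of the path at ωB97M-V/def2-TZVP//B3LYP-D3(BJ)/def2-SVP in the gas phase.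

Now the shifts of the barrier against the geometry's own level, one at a time. I begin with the dispersion term: at B3LYP-D3(BJ)/def2-SVP, in electronic energy, the D3(BJ) dispersion term moves the barrier, counted from the minimum at the reactant end of the path, by 0.0 kcal/mol, which counts as about the same. I move on to the second level in my order, where, in electronic energy in the gas phase, the change from B3LYP-D3(BJ)/def2-SVP to M06-2X/def2-TZVP//B3LYP-D3(BJ)/def2-SVP moves the barrier, counted from the minimum at the reactant end of the path, by 0.8 kcal/mol, which counts as about the same. That leaves one level, and there, in electronic energy in the gas phase, the change from B3LYP-D3(BJ)/def2-SVP to ωB97M-V/def2-TZVP//B3LYP-D3(BJ)/def2-SVP lowers the barrier, counted from the minimum at the reactant end of the path, by 3.3 kcal/mol.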